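What happens at the reacting atoms of the step `C[B:8](C)[CH2:7]/[CH:3]=[CH:5]\C(F)(F)F>>C[B:8](C)[C@@H:5](C(F)(F)F)[CH:3]=[CH2:7]`, how far along its path does the saddle point lie, and where does that stand among the steps of its class?

The bond to be made is B8-C5 and the bond to be broken is B8-C7. Between those two carbons stands C3, and the chain C7, C3, C5 carries the remaining changes: C7-C3 rises to a double bond and C3-C5 drops to a single bond. One bond forms, one bond breaks and two change their order. The reactant is `CB(C)C/C=C\C(F)(F)F` and the product is `C=C[C@@H](B(C)C)C(F)(F)F`, and the two are isomers. The step drawn here, read from left to right, is a 1,3-borotropic shift of an allylboron compound.

Read from the reactant, the boron atom B8 carries two methyl groups, and its third bond goes to C7, a methylene carbon. C7 is joined by a single bond to C3, and C3 is joined by a double bond to C5. C3 and C5 each bear one hydrogen. C5 also bears the trifluoromethyl group, so the end of the chain that takes up boron is the substituted one, while the end that gives boron up bears two hydrogens. As drawn, the double bond is cis: C7 and the carbon of the trifluoromethyl group stand on one side of it.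

Read from the product, B8 carries the same two methyl groups, and its third bond goes to C5. C5 now has four different groups around it: a hydrogen, the trifluoromethyl group, B8 and C3. It is drawn as a stereocentre of one configuration, and the reactant has no stereocentre. C3 bears one hydrogen and is joined by a double bond to C7, which is now a methylene end with two hydrogens. None of the bonds to the two methyl groups or within the trifluoromethyl group stands among those that change. Boron has three carbon neighbours in both structures, and neither structure bears a formal charge.

Energies are electronic, at B3LYP-D3(BJ)/def2-SVP in the gas phase, counted from the minimum at the reactant end of the path; how far a bond has come means the share made of its change in Wiberg bond order between the path's two ends. The step has a barrier of 18.2 kcal/mol and a reaction energy of -0.2 kcal/mol. The saddle point has B8-C5 at 1.99 Å (bond order 0.47) and B8-C7 at 1.76 Å (bond order 0.65). On the mean the two forming and breaking bonds have come 42% of their way at the saddle point; the 52 steps of its class computed alike show a median of 54%, eight of ten between 51% and 58%: this step lies under the lower end of that span. Halved at the median of their reaction energies, +5.4 kcal/mol, these steps show a median of 53% at the saddle points of the less uphill half and of 54% in the other half: within a point of each other: in this class the two halves do not part; this step is of the less uphill half. Three classes computed alike, in the order of their median reaction energies, each with that median and with the median of how far the bonds have come at its saddle points: 47 steps of the kind a 1,3-dipolar cycloaddition of a nitrile ylide to an alkyne: -91.4 kcal/mol, 16%; 53 steps of the kind a [2+2] cycloaddition of a ketene with an alkene to a cyclobutanone: -28.4 kcal/mol, 41%; this step's own class, 52 steps: +5.4 kcal/mol, 54%. On a next step of this step's class allow for 4 points to either side of the class's median: eight of ten or more of its steps lie within that.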